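`c1ccc([C:3]#[N+:8][S-:7])cc1.Fc1cccc([CH:4]=[CH2:9])c1`

Look first at what sits on the reacting atoms. C3 carries a phenyl ring and is bonded to N8, and N8 carries S7, the sulfur end with the formal negative charge. In the other partner, C4 carries a phenyl ring with a fluorine in the meta position, and C9 is a bare methylene end. Here is the step: `c1ccc([C:3]#[N+:8][S-:7])cc1.Fc1cccc([CH:4]=[CH2:9])c1>>Fc1cccc([C@@H:4]2[C:3](c3ccccc3)=[N:8][S:7][CH2:9]2)c1`. The step drawn here, read from left to right, is a 1,3-dipolar cycloaddition of a nitrile sulfide to an alkene.

What has to change? Two bonds form, C3-C4 and S7-C9. C4-C9 drops to a single bond, and C3-N8 is drawn triple on the left and double on the right. The drawn product holds a five-membered ring.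

How high should the barrier be? The forecaster reasoned that the dipole was fragile and would meet the alkene at a small cost in distortion. The forecaster assumed that the meta fluorine would change little. The forecaster argued that this sense of attack should be the less favoured one. The forecaster concluded that the barrier should lie above the very low values it pictured for soft dipoles. And the reaction energy? The forecaster reasoned that two new sigma bonds would replace two pi bonds and consume the charge-separated dipole. That should make the reaction energy strongly negative.

Now for the calculation, and first its convention: unless the sentence names something else, read every energy as electronic energy at ωB97M-V/def2-TZVP on geometries from B3LYP-D3(BJ)/def2-SVP in the gas phase and every barrier as measured from the separated molecules. The saddle point lies at a barrier that comes to 5.2 kcal/mol in electronic energy above the separated molecules at ωB97M-V/def2-TZVP//B3LYP-D3(BJ)/def2-SVP in the gas phase. On this height, the blind forecast of 12.0 kcal/mol for the barrier in electronic energy above the separated molecules at ωB97M-V/def2-TZVP//B3LYP-D3(BJ)/def2-SVP in the gas phase came out 6.8 kcal/mol too high.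

Now change the kind of energy, one term at a time. With the zero-point term you reach a barrier that comes to 6.0 kcal/mol in electronic energy with zero-point energy above the separated molecules at ωB97M-V/def2-TZVP//B3LYP-D3(BJ)/def2-SVP in the gas phase. Then comes a barrier that comes to 5.6 kcal/mol in enthalpy above the separated molecules at ωB97M-V/def2-TZVP//B3LYP-D3(BJ)/def2-SVP in the gas phase. Next you have a barrier that comes to 17.8 kcal/mol in free energy (harmonic, 1 atm) above the separated molecules at ωB97M-V/def2-TZVP//B3LYP-D3(BJ)/def2-SVP in the gas phase.

What about the soft vibrations? The treatment of low modes after Grimme gives each vibration an entropy between that of a harmonic oscillator and that of a free rotor, closer to the rotor the softer the vibration, while zero-point energy and enthalpy stay harmonic. With it you read a barrier that comes to 19.5 kcal/mol in free energy (low modes after Grimme, 1 atm) above the separated molecules at ωB97M-V/def2-TZVP//B3LYP-D3(BJ)/def2-SVP in the gas phase. Now change the standard state. The harmonic treatment stands at a barrier that comes to 15.9 kcal/mol in free energy (harmonic, 1 M) above the separated molecules at ωB97M-V/def2-TZVP//B3LYP-D3(BJ)/def2-SVP in the gas phase. The treatment after Grimme stands at a barrier that comes to 17.7 kcal/mol in free energy (low modes after Grimme, 1 M) above the separated molecules at ωB97M-V/def2-TZVP//B3LYP-D3(BJ)/def2-SVP in the gas phase.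

From where do you count? The calculation also has a barrier that comes to 15.5 kcal/mol in electronic energy above the complex of the two partners at ωB97M-V/def2-TZVP//B3LYP-D3(BJ)/def2-SVP in the gas phase. The same start offers a barrier that comes to 15.9 kcal/mol in free energy (low modes after Grimme, 1 atm) above the complex of the two partners at ωB97M-V/def2-TZVP//B3LYP-D3(BJ)/def2-SVP in the gas phase. How far apart do the two zeros lie? Counted from the complex of the two partners the barrier in electronic energy at B3LYP-D3(BJ)/def2-SVP in the gas phase is 12.2 kcal/mol higher than counted from the separated molecules. One caution: in a basis of this size each partner borrows the other's basis functions once the two are close, which lowers the complex and the transition state by a few kcal/mol against the separated molecules (basis-set superposition).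

Where does the step lead? The calculation ends on a reaction energy that comes to -40.5 kcal/mol in electronic energy between the minima at the two ends of the path at ωB97M-V/def2-TZVP//B3LYP-D3(BJ)/def2-SVP in the gas phase. You also have a reaction energy that comes to -29.9 kcal/mol in electronic energy between the minima at the two ends of the path at B3LYP-D3(BJ)/def2-SVP in the gas phase. The two sides show a reaction energy that comes to -50.9 kcal/mol in electronic energy between the separate, relaxed molecules of the two sides at ωB97M-V/def2-TZVP//B3LYP-D3(BJ)/def2-SVP in the gas phase. The blind forecast of -48.0 kcal/mol for the reaction energy in electronic energy between the separate, relaxed molecules of the two sides at ωB97M-V/def2-TZVP//B3LYP-D3(BJ)/def2-SVP in the gas phase came out 2.9 kcal/mol too high.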